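The forecaster had the drawn structures, the bonds that change, the level and the medium to go on, and it had no number from the calculation. The step in front of it was `C/[N:9]=[CH:1]/[O:4][c:7]1ccc(-c2ccc(C#N)cc2)cn1>>C[N:9]([CH:1]=[O:4])[c:7]1ccc(-c2ccc(C#N)cc2)cn1`. The step drawn here, read from left to right, is a Chapman rearrangement.

Reading the drawing, C7 is a carbon of the pyridine ring, next to the ring nitrogen, and that ring also carries a para-cyanophenyl group. On the left, C7 is bonded to O4, O4 to C1, and C1 to N9, which bears the methyl group. C7-N9 forms and C7-O4 breaks. The pyridine ring moves from oxygen to nitrogen. O4-C1 rises to a double bond and C1-N9 drops to a single bond.

The forecaster pictured N9 attacking C7 as C7-O4 gave way, with the reacting atoms bent into a tight ring. It reasoned that this attack would amount to a substitution on the pyridine at the carbon next to the ring nitrogen. That nitrogen and the remote cyano-bearing aryl group should steady the negative charge building on the ring, and that help should lower the barrier. The tight ring and the disturbance of the pyridine should still cost energy, and the forecaster guessed its barrier from that balance. With a step that should run downhill and a nitrogen that should be a weak attacker, bond making and bond breaking were expected to go roughly in step. The forecaster expected C7-N9 at the transition state to be somewhat longer than C7-O4, and it guessed a length for each. It concluded that the transition state would be central.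

The setting, unless another is named: free energy (harmonic, 1 atm), ωB97M-V/def2-TZVP//B3LYP-D3(BJ)/def2-SVP, the gas phase, with a barrier measured from the minimum at the reactant end of the path. The calculation puts the step at a barrier of 38.4 kcal/mol at ωB97M-V/def2-TZVP//B3LYP-D3(BJ)/def2-SVP in the gas phase, in free energy (harmonic, 1 atm), above the minimum at the reactant end of the path. The blind forecast of 33.0 kcal/mol for the barrier in free energy (harmonic, 1 atm) above the minimum at the reactant end of the path at ωB97M-V/def2-TZVP//B3LYP-D3(BJ)/def2-SVP in the gas phase lies 5.4 kcal/mol under the calculated value. For the whole step there is a reaction energy of -19.3 kcal/mol at ωB97M-V/def2-TZVP//B3LYP-D3(BJ)/def2-SVP in the gas phase, in free energy (harmonic, 1 atm), between the minima at the two ends of the path.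

Now to the saddle point itself. The new bond finishes as C7-N9 measuring 1.41 Å at the product end of the path, and on the way there the optimised structure has C7-N9 measuring 1.81 Å at the transition state. The forecast of 2.00 Å for C7-N9 is 0.19 Å longer than the calculated value. The other bond shows C7-O4 measuring 1.38 Å at the reactant end of the path and C7-O4 measuring 1.68 Å at the transition state. The forecast of 1.85 Å for C7-O4 is 0.17 Å longer than the calculated value.

The bond orders are of Wiberg's kind, in the IAO basis and the charges are IAO charges, at B3LYP-D3(BJ)/def2-SVP. Along the path the bonds change in one stage, and along the path C7-N9 and C7-O4 change together. The saddle point has C7-N9 with a bond order of 0.51 at the transition state and C7-O4 with a bond order of 0.57. The other two bonds of the reacting atoms stand at O4-C1 with a bond order of 1.29 and C1-N9 with a bond order of 1.60. The nitrogen that attacks has N9 with a charge of -0.31 e at the reactant end of the path and N9 with a charge of -0.21 e at the transition state. The oxygen has O4 with a charge of -0.32 e at the reactant end of the path and O4 with a charge of -0.37 e at the transition state. The ring carbon has C7 with a charge of 0.33 e at the reactant end of the path and C7 with a charge of 0.35 e at the transition state.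

How far have the bonds come? C7-N9 has made 47% of its change in bond order, and C7-O4 has made 42% of its change in bond order. The two forming and breaking bonds have made 44% of their change in bond order on average. The blind forecast that the transition state would be central holds: this is a central transition state.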